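`C/[CH:3]=[CH:5]/C.C[C:4](=[O:9])[O:6][OH:7]>>C[C@@H:3]1[C@@H:5](C)[O:7]1.C[C:4]([OH:9])=[O:6]`

`C/[CH:3]=[CH:5]/C(F)(F)F.C[C:4](=[O:9])[O:6][OH:7]>>C[C@@H:3]1[C@@H:5](C(F)(F)F)[O:7]1.C[C:4]([OH:9])=[O:6]`

As drawn, from left to right, either reaction is an epoxidation of an alkene by a peracid (the Prilezhaev reaction).

One swap separates the two: the methyl member has a methyl group on C5, the trifluoromethyl member has a trifluoromethyl group there, and every other atom is the same. That group sits directly on a reacting atom: C5 is one of the two alkene carbons, joined by a double bond to C3, and C3 carries a methyl group in both members. The other molecule is the same peracid in both, with O9 double-bonded to C4, O6 singly bonded to C4, and H7 on O7 at the end of the peroxide link.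

The bond changes are the same in both members. O7 moves from the peracid onto the alkene: C3-O7 forms, C5-O7 forms, and C3-C5 drops to a single bond. O7-O6 breaks. O7-H7 breaks too, and H7-O9 forms. On the acid side, C4-O9 drops to a single bond and O6-C4 rises to a double bond.

Each member gives acetic acid and an epoxide, a three-membered ring of two carbons and one oxygen. The methyl member's epoxide has a methyl group on each ring carbon; the trifluoromethyl member's has a methyl group on one ring carbon and a trifluoromethyl group on the other.

No structure is optimised anew for either level: the geometries are those of B3LYP-D3(BJ)/def2-SVP; no lower barrier is named where the two lie within 1.0 kcal/mol; the zero of both barriers is the separated molecules; every barrier below is an electronic energy in the gas phase.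

The methyl member's barrier stands at 25.4 kcal/mol and the trifluoromethyl member's at 31.4 kcal/mol at M06-2X/def2-TZVP; the methyl member's is the lower by 6.0 kcal/mol.

At ωB97M-V/def2-TZVP one finds a barrier of 21.4 kcal/mol for the methyl member and of 27.2 kcal/mol for the trifluoromethyl member: the two lie 5.8 kcal/mol apart, and the methyl member has the lower barrier.

Going from M06-2X/def2-TZVP to ωB97M-V/def2-TZVP, the barrier of the methyl member moves by -4.0 kcal/mol, that of the trifluoromethyl member by -4.2 kcal/mol: the gap (the trifluoromethyl member's barrier less the methyl member's) goes from +6.0 kcal/mol to +5.8 kcal/mol and so moves by 0.2 kcal/mol.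

For the 570 pairs counted in this class, which 412 reactions make up, a barrier's move has a median size of 4.1 kcal/mol, a gap's move one of 0.2 kcal/mol, and eight of ten gaps move by no more than 0.5 kcal/mol; among the 443 pairs with a called gap at M06-2X/def2-TZVP the order is the same at ωB97M-V/def2-TZVP for 422, the other way round for none and too close to call for 21; the count takes in this pair too.

With a further pair of the class in view, what the gap is at M06-2X/def2-TZVP serves as the estimate at ωB97M-V/def2-TZVP, and eight of ten stay within 0.5 kcal/mol of that; against a gap's 0.2 kcal/mol, a barrier's own median move is 4.1 kcal/mol: twice as much or more; the 0.5 kcal/mol comes from the spread of the gaps' moves and says nothing of the error of either level.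

Here the gap moves by 0.2 kcal/mol, which is within the allowance of 0.5 kcal/mol; the order of the two holds, with the methyl member the lower at M06-2X/def2-TZVP as at ωB97M-V/def2-TZVP.

How often such an estimate holds was counted on some computed cases of the class; for further cases it may hold less often.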